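`C[C:2]#[N+:4][O-:1].CC[C:6]#[C:3]C(=O)OC`

Let us draw the ring on the board: five atoms, O1, N4, C2, C3 and C6, and every bond that changes lies in it. Three of them come from `C[C:2]#[N+:4][O-:1]`, where O1 carries the formal negative charge, N4 the positive one, and C2 bears a methyl group. The other two come from `CC[C:6]#[C:3]C(=O)OC`, where C3 holds the methyl ester group and C6 the ethyl group. The product is `CC[c:6]1[o:1][n:4][c:2](C)[c:3]1C(=O)OC`, a ring of five atoms as drawn, with oxygen and nitrogen side by side.

What has to happen? Two bonds form: C2-C3 forms between the two carbon ends, and O1-C6 forms between the oxygen and the carbon that bears the ethyl group. The triple bonds C2-N4 and C3-C6 of the starting materials are drawn with a reduced order in the product ring.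

We write our questions beside the drawing. Does the path run through an intermediate or does it have one stage only? Where on the path does the transition state lie? How far has each of the two new bonds come there? How high is the climb?

A word on our conventions, which we need from here on: bond orders are Wiberg bond orders in the IAO basis, and the level is B3LYP-D3(BJ)/def2-SVP in the gas phase and the energies are given in electronic energy, unless something else is named; a barrier is counted from the complex of the two partners.

We start with the shape of the path, and the calculation finds that the path has a single stage. Now we walk along it from the reactant end and keep our eyes on the two gaps, the carbon to carbon one and the oxygen to carbon one. At our opening stop, 25% into the stretch of the path in which the bonds change, the electronic energy at B3LYP-D3(BJ)/def2-SVP in the gas phase stands at 17.0 kcal/mol above the complex of the two partners; C2-C3 is 2.31 Å long (bond order 0.21), O1-C6 is 2.25 Å long (0.21).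

Where is the saddle point itself? In the computed path the transition state lies at 26% of the stretch of the path in which the bonds change, and judged by how far the bond changes have come, the transition state is early. How do the two new bonds compare there? By their bond orders, C2-C3 and O1-C6 are about equally far along at the transition state.

We walk on toward the product end and look again at the same two distances and at where the energy stands. Here, 74% into the stretch of the path in which the bonds change, the electronic energy at B3LYP-D3(BJ)/def2-SVP in the gas phase stands at 22.6 kcal/mol below the complex of the two partners; C2-C3 is 1.68 Å long (bond order 0.94), O1-C6 is 1.76 Å long (0.79).

Along the way we can also mark where each new bond passes its midpoint: C2-C3 is half changed at 49% of the stretch of the path in which the bonds change, and O1-C6 is half changed at 58% of that stretch.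

That leaves the height of the climb, which we write at the top of the board. The path's own level yields a barrier of 17.0 kcal/mol in electronic energy above the complex of the two partners at B3LYP-D3(BJ)/def2-SVP in the gas phase. With single-point energies on the same geometries we obtain a barrier of 18.1 kcal/mol in electronic energy above the complex of the two partners at ωB97M-V/def2-TZVP//B3LYP-D3(BJ)/def2-SVP in the gas phase.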